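Notes to self on one step, the barrier question. Drawn: `c1([C@H]2[N:2]3[C@H](CCCC3)[C@H](c3c4cccc(c4nc(C(F)(F)F)c3)C(F)(F)F)O2)cc(Cl)c(Cl)cc1.C=C[CH2:7][Br:9]>>C=C[CH2:7][N@@+:2]12CCCC[C@@H]1[C@H](c1cc(C(F)(F)F)nc3c(C(F)(F)F)cccc13)O[C@H]2c1ccc(Cl)c(Cl)c1.[Br-:9]`. The substrate holds a six-membered ring fused to a five-membered ring that contains one oxygen. N2 sits at the fusion of those rings and has three carbon neighbours: a ring methylene, a ring methine, and the carbon that also holds the ring oxygen and the dichlorophenyl group. C7 in the allyl bromide is a methylene between the vinyl group and Br9. Across the arrow, N2-C7 forms and C7-Br9 breaks; in the product N2 has four carbon neighbours and a formal positive charge, and Br9 stands alone as bromide. As drawn, the step is an SN2 attack on an alkyl halide by a tertiary amine.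

How high is the barrier of this step? And what does that word mean here: which kind of energy, counted from where?

The convention for these notes: numbers mean gas-phase electronic energy, counted from the separated molecules, unless noted. Both energies and geometries were taken from a neural network potential, OrbMol v2. For bare electronic energy, the calculation returns a barrier of 25.5 kcal/mol, in electronic energy, above the separate molecules. The path was followed from one starting conformer.

Next comes free energy, with one detail to remember. Under Grimme's treatment of low modes, each vibration's entropy lies between that of a harmonic oscillator and that of a free rotor, and the softer the vibration, the closer to the rotor; zero-point energy and enthalpy stay harmonic. Free energy (1 atm, 298 K, low modes treated after Grimme) instead of electronic energy raises the barrier from the isolated molecules by 15.7 kcal/mol. In free energy the saddle point carries a barrier of 41.2 kcal/mol, in free energy, above the separated molecules.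

Now the zero of the count: what else can it be for two partners? In electronic energy the same saddle point also carries a barrier of 32.1 kcal/mol, in electronic energy, above the two partners' complex. From the complex of both partners the electronic barrier is 6.6 kcal/mol higher than from the separated molecules. In free energy the same saddle point also carries a barrier of 34.5 kcal/mol, in free energy, above the complex of the two partners. The potential imitates ωB97M-V in def2-TZVPD.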